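How high is the barrier for `C[Si](C)(C)Oc1cc[c:4](-[c:2]2[n:9][o:3][c:1](=O)[o:7]2)o1>>C[Si](C)(C)Oc1cc[c:4]([N:9]=[C:2]=[O:7])o1.O=[C:1]=[O:3]`, and what does its transition state look like?

The forecaster's first thought was that the ring would come apart in one concerted event and let carbon dioxide go. The step drawn here, read from left to right, is a loss of carbon dioxide from a dioxazolone to an isocyanate (the Lossen type).

Let us take the structures slowly, the way the forecaster had them. The reactant holds two five-membered rings, a furan and the dioxazolone. The furan carries a trimethylsilyloxy group on one carbon next to its oxygen. On the other carbon next to that oxygen, C4, it carries the dioxazolone. Follow the second ring around from C2: it passes through N9, O3, C1 and O7 and returns to C2. C1 also bears a double-bonded oxygen of its own. On the right of the arrow, C1 has left with O3 and that oxygen as carbon dioxide. C4 now holds N9, and N9 holds C2, which holds O7. So three bonds break, C4-C2, N9-O3 and C1-O7, and one forms, C4-N9.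

How would someone with only this drawing reason from here? The forecaster reasoned that the weak nitrogen-oxygen bond would be the trigger. It pictured the furyl carbon C4 sliding from C2 across to N9. The migrating carbon should push electron density onto nitrogen as the oxygen departed. The silyloxy group should feed further electron density through the furan, and C4 should then be able to stabilise positive character. That was expected to make the furyl group a good migrating group and to keep the barrier down. The forecaster expected a large driving force from the loss of carbon dioxide. It concluded that the transition state would be reached before the breaking bonds were gone. C1-O7 should be stretched, and C4-N9 should still be long as the furyl group began to bridge C2 and N9. The forecaster guessed a figure for the barrier and a length for each of these two bonds. It judged that the transition state would sit near the middle of the path.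

Now for the calculation, beginning with the bond that forms. The optimised saddle point has C4-N9 measuring 2.05 Å at the transition state, against C4-N9 measuring 1.36 Å at the product end of the path. The blind forecast of 2.05 Å for C4-N9 at the transition state proved exactly right, which counts as a hit.

For the ring's carbon-oxygen bond, the structures show C1-O7 measuring 1.38 Å at the reactant end of the path and then C1-O7 measuring 1.84 Å at the transition state. On this bond, the forecast of 1.85 Å for C1-O7 proved 0.01 Å too long, which counts as a hit.

The nitrogen-oxygen link shows N9-O3 measuring 1.41 Å at the reactant end of the path and then N9-O3 measuring 1.99 Å at the transition state. The link between the two rings shows C4-C2 measuring 1.43 Å at the reactant end of the path and then C4-C2 measuring 1.47 Å at the transition state.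

Lengths alone leave open how far each bond has come. For that question, by bond order is meant the Wiberg bond order in the IAO basis, by charge the IAO charge, at B3LYP-D3(BJ)/def2-SVP. The saddle point carries an N9-O3 bond order of 0.33 at the transition state and a C1-O7 bond order of 0.39. Two further ring bonds carry a C2-O7 bond order of 1.37 and an O3-C1 bond order of 1.58. N9-O3 has made 67% of its change in bond order, and C1-O7 has made 60% of its change in bond order. C4-N9 has made 22% of its change in bond order, while C4-C2 has made 17% of its change in bond order. On average the four forming and breaking bonds stand at 42% of their change in bond order, with a synchronicity of 0.65 at the transition state. The blind forecast that the transition state would be central holds: this is a central transition state.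

What remains is the energy, and unless something else is named, barriers are counted from the minimum at the reactant end of the path and given in electronic energy, in the gas phase, at M06-2X/def2-TZVP//B3LYP-D3(BJ)/def2-SVP. For the step as a whole, the calculation arrives at a reaction energy that comes to -41.8 kcal/mol between the minima at the two ends of the path, in electronic energy at M06-2X/def2-TZVP//B3LYP-D3(BJ)/def2-SVP in the gas phase. For the climb itself, keeping the structures of the saddle point and of the minima on both sides as B3LYP-D3(BJ)/def2-SVP gave them, the barrier in electronic energy above the minimum at the reactant end of the path in the gas phase is 37.0 kcal/mol at B3LYP-D3(BJ)/def2-SVP, 35.3 kcal/mol at B3LYP/6-31G(d), 41.2 kcal/mol at ωB97M-V/def2-TZVP, 44.9 kcal/mol at ωB97X-D/def2-SVP and 45.3 kcal/mol at M06-2X/def2-TZVP. The blind forecast of 30.0 kcal/mol for the barrier in electronic energy above the minimum at the reactant end of the path at M06-2X/def2-TZVP//B3LYP-D3(BJ)/def2-SVP in the gas phase proved 15.3 kcal/mol too low.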